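`F[C:9]([CH:7]=[C:3]=[O:2])=[O:10].FC(F)(F)[CH:8]=[O:5]`

Note to self: read the drawing before anything else. C9 carries a fluorine and the carbonyl oxygen O10, and it is joined to the CH carbon C7. C7 is joined to C3, the central carbon of the ketene, and C3 bears O2. In the other molecule C8 is the aldehyde carbon, with the trifluoromethyl group on it and O5 as its oxygen.

The reaction as drawn: `F[C:9]([CH:7]=[C:3]=[O:2])=[O:10].FC(F)(F)[CH:8]=[O:5]>>FC(F)(F)[C@H:8]1[O:10][C:9](F)=[CH:7][C:3](=[O:2])[O:5]1`.

As drawn, from left to right, this step is a [4+2] cycloaddition of an alpha-oxoketene with a carbonyl compound to a 1,3-dioxin-4-one.

Two bonds form, O10-C8 and C3-O5. Around them C8-O5 drops to a single bond, O10-C9 drops to a single bond, C7-C3 drops to a single bond, and C9-C7 rises to a double bond. The product as drawn has a six-membered ring.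

Now the forecast from the structures alone. The forecaster reasoned that the acyl fluoride group on C7 made C3 strongly electrophilic. It reasoned that O5 was the better nucleophile and should add to C3 first. The forecaster thought that the fluorine on C9 pulled density from O10, so that O10-C8 would close later. The forecaster pictured a single transition state with no discrete intermediate between the two closures. The forecaster judged that the electrophilic ketene and the electron-poor aldehyde would make first contact easy, and that the transition state would be early. The forecaster guessed a value for the barrier above the complex too.

Now the path, from the reactant end. The energies need a convention: unless something else is named, an energy here is an electronic energy at B3LYP-D3(BJ)/def2-SVP in the gas phase, and a barrier is counted from the complex of the two partners. For the bonds, charges are IAO charges and bond orders are Wiberg bond orders in the IAO basis.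

The atoms to watch are O10 and C8, and C3 and O5. At 3% of the stretch of the path in which the bonds change the electronic energy at B3LYP-D3(BJ)/def2-SVP in the gas phase is 2.9 kcal/mol above the complex of the two partners, with O10-C8 at 2.31 Å (bond order 0.08), C3-O5 at 2.46 Å (0.05).

Where does the transition state lie? The transition state comes at 54% of the stretch of the path in which the bonds change. Back to the same four atoms at this point: at 54% of the stretch of the path in which the bonds change the electronic energy at B3LYP-D3(BJ)/def2-SVP in the gas phase is 7.7 kcal/mol above the complex of the two partners, with O10-C8 at 1.94 Å (bond order 0.32), C3-O5 at 1.94 Å (0.31).

Do the two new bonds change one after the other? The blind forecast that C3-O5 would change before O10-C8 along the path does not hold: along the path O10-C8 and C3-O5 change together.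

How far have they got at the saddle point? The blind forecast that the transition state would be early holds: the two forming bonds have made 33% of their change in bond order at the transition state, on average: by that measure (under 40% early, over 60% late) it is early; where it lies on the way, in per cent of the stretch, is another measure.

Counting stages along the whole path: the blind forecast that the path would run in one stage holds: the path has a single stage.

That leaves the height of the climb. The climb comes out as an 11.4 kcal/mol barrier in electronic energy above the complex of the two partners at ωB97M-V/def2-TZVP//B3LYP-D3(BJ)/def2-SVP in the gas phase. The geometry's own level gives a 7.7 kcal/mol barrier in electronic energy above the complex of the two partners at B3LYP-D3(BJ)/def2-SVP in the gas phase. The blind forecast of 11.0 kcal/mol for the barrier in electronic energy above the complex of the two partners at B3LYP-D3(BJ)/def2-SVP in the gas phase was 3.3 kcal/mol too high.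

The point at 54% of the stretch of the path in which the bonds change is not the path's end: its energy stands 21.3 kcal/mol above the minimum at the product end of the path. The calculation arrives at a -13.6 kcal/mol reaction energy in electronic energy between the minima at the two ends of the path at B3LYP-D3(BJ)/def2-SVP in the gas phase.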